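`COC(OC)[CH2:8]/[CH:2]=[CH:6]\[CH:7]=[CH:9]/[CH:4]=[CH2:11]`

The question is what happens to the hydrogen shift from C8 to C11 when the group on C8 is dimethoxymethyl in one reaction and 4-fluorophenyl in the other. The two reactants, `[CH2:11]=[CH:4]/[CH:9]=[CH:7]\[CH:6]=[CH:2]/[CH2:8]C(OC)OC` and `[CH2:11]=[CH:4]/[CH:9]=[CH:7]\[CH:6]=[CH:2]/[CH2:8]c1ccc(F)cc1`, share one chain. C8 is a saturated carbon that carries H8 and is joined to C2, and three double bonds follow: C2-C6, C7-C9 and C4-C11, with the methylene carbon C11 at the end. In the step, H8-C8 breaks and H8-C11 forms. C8-C2, C6-C7 and C9-C4 each rise to a double bond, while C2-C6, C7-C9 and C4-C11 each drop to a single bond.

The one change sits directly on C8, an atom whose bond to H8 breaks. In one member C8 carries a saturated carbon with two methoxy groups. In the other it carries a ring carbon of the 4-fluorophenyl group, with the fluorine at the para position.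

From the structures, the forecaster reasoned that C8 would take on radical-like, delocalized character at the transition state. A 4-fluorophenyl group on C8 should spread the developing electron density over its ring. The forecaster expected that ring to be conjugated with the chain in the product, and it reasoned that a transition state with product character would inherit part of that stabilization. The two oxygens of the dimethoxymethyl group should offer no such help, since a saturated carbon would separate them from C8. The forecaster concluded that the 4-fluorophenyl member would have the lower barrier, and it guessed at the size of the gap between the two.

The level is ωB97M-V/def2-TZVP//B3LYP-D3(BJ)/def2-SVP in the gas phase and the energies are given in electronic energy, unless something else is named; a barrier is counted from the reactant at its lowest located minimum. Now the order of the two members. The blind forecast that the 4-fluorophenyl member would have the lower barrier holds: the barrier in electronic energy above the reactant at its lowest located minimum at ωB97M-V/def2-TZVP//B3LYP-D3(BJ)/def2-SVP in the gas phase for the 4-fluorophenyl member, 25.2 kcal/mol, is lower than that for the dimethoxymethyl member, 26.8 kcal/mol. On the size of the gap, the blind forecast of 3.0 kcal/mol for the gap by which the 4-fluorophenyl member would lie below the other, both barriers taken in electronic energy above the reactant at its lowest located minimum at ωB97M-V/def2-TZVP//B3LYP-D3(BJ)/def2-SVP in the gas phase, came out 1.4 kcal/mol too large, which counts as a hit. Stated from one member to the other, the barrier in electronic energy above the reactant at its lowest located minimum at ωB97M-V/def2-TZVP//B3LYP-D3(BJ)/def2-SVP in the gas phase of the dimethoxymethyl member lies 1.6 kcal/mol above that of the 4-fluorophenyl member.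

Next come the transition states themselves. Bond orders are Wiberg bond orders in the IAO basis and charges are IAO charges, at B3LYP-D3(BJ)/def2-SVP. The group stands on C8, where H8-C8 breaks, and the bond to compare with it is H8-C11 at the other end of the chain. Taken one member at a time, H8-C8 and H8-C11 are about equally far along at the transition state of the dimethoxymethyl member, and H8-C8 and H8-C11 are about equally far along at the transition state of the 4-fluorophenyl member. Set side by side, the two members are about the same in the share of its change in bond order that H8-C11 has made, the share of its change in bond order that H8-C8 has made, the charge on H8, the charge on C8 and the charge on C11, all at the transition state. As for the place on the path, the transition state is central in both members.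

The step ends with C11 as a methyl carbon and C8 as part of a double bond. For that end point, the reaction energy in electronic energy between the separate, relaxed molecules of the two sides at ωB97M-V/def2-TZVP//B3LYP-D3(BJ)/def2-SVP in the gas phase for the 4-fluorophenyl member, -4.7 kcal/mol, is lower than that for the dimethoxymethyl member, -0.9 kcal/mol. The functional used for the geometries gives barriers of its own: the barrier in electronic energy above the reactant at its lowest located minimum at B3LYP-D3(BJ)/def2-SVP in the gas phase for the 4-fluorophenyl member, 18.2 kcal/mol, is lower than that for the dimethoxymethyl member, 20.3 kcal/mol.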